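`[Pd:2](<-[P:4](c1ccccc1)(c1ccccc1)c1ccccc1)([Br:3])[CH2:1][CH2:6]c1c(-c2ccc(cc2)C)nc2n1cc(C)nc2>>[PdH:2]<-1([Br:3])(<-[P:4](c2ccccc2)(c2ccccc2)c2ccccc2)<-[CH2:1]=[CH:6]1c1n2c(cnc(C)c2)nc1-c1ccc(C)cc1`

Here is one step from the palladium cycle for your file. Start at the far end of the drawing, at the methyl on the tolyl ring. That ring hangs on the five-membered ring of a fused heteroaromatic pair, whose six-membered partner carries a second methyl and shares a bridgehead nitrogen with it. The neighbouring ring carbon bears C6, which holds H6 and runs through C1 to Pd2. Arrows in the drawing mark ligand atoms that lend electrons to the metal, and neighbouring carbons with arrows are held side-on as one unit. In the starting complex Pd2 carries triphenylphosphine and bromide. It is not drawn, but at the start H6 and C6 are already held by Pd2, an agostic contact. What happens here is the loss of a beta hydrogen from a palladium alkyl to the metal. As drawn, Pd2-H6 forms, and C6-H6 breaks; C6 joins Pd2 as part of the bound alkene. Both energies and geometries were obtained with OrbMol v2, which is a neural network potential. At the start C1 stands across Pd2 from P4, at the end the former H6 from Br3, and no rearranged form was computed.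

A forecaster was given the drawing, the kind of step and a note on the starting form, and no number. It reasoned that H6 already leaned on Pd2 and that C6-H6 was already weakened, so most of the cost of reaching the saddle point had been paid, leaving the hydrogen transfer and the turning of the new alkene into the coordination plane; it looked for a small barrier. It thought the place opposite P4 was a strained one for a strong donor like C1, and the place opposite the weak donor Br3 a good one for a hydride. The electron-rich fused ring on C6 seemed able to carry the positive charge growing there and to gain conjugation with the new double bond, easing both the saddle point and the end, while its bulk, with the tolyl group, looked likely to leave the alkene held weakly and unevenly, toward C1. Trading a carbon-hydrogen bond and a palladium-carbon bond for a palladium-hydride bond and an alkene pi bond looked slightly uphill from an agostic form, with the end not far in energy from the saddle point. It pictured a fairly late saddle point, with Pd2-H6 almost a full hydride bond and C6-H6 well stretched.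

Here is what the calculation gave, point by point, starting with the hydrogen in transit. Before the step C6-H6 is 1.19 Å, at the transition state 1.64 Å. The guess for C6-H6 in the transition structure, 1.55 Å, lay 0.09 Å too short. Pd2-H6 passes from 1.55 Å in the transition state to 1.52 Å after the step. For Pd2-H6 in the transition structure the forecast stood at 1.57 Å, 0.02 Å too long.

Next come the bonds around the metal and the carbon chain. Pd2-C6 passes from 2.33 Å before the step to 2.24 Å at the saddle point. Pd2-C1 stands at 2.13 Å at the transition state, against 2.01 Å before the step and 2.29 Å after the step. C1-C6 is 1.49 Å before the step, 1.41 Å in the transition state and 1.36 Å after the step. Before the step Pd2-P4 is 2.37 Å, at the transition state 2.31 Å, after the step 2.26 Å. Pd2-Br3 is 2.44 Å before the step, 2.50 Å at the transition state and 2.55 Å after the step.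

Then the energies, the part you will want for the cycle. OrbMol v2 approximates ωB97M-V/def2-TZVPD; a small network taught at that level on like steps corrected the electronic energies. The electronic energies include no zero-point energy, while a hydrogen moves in this step. Barriers start from the starting minimum, as gas-phase electronic energy, save where noted. The step comes out with a barrier of 4.0 kcal/mol in electronic energy. One initial conformer underlies the barrier. On the barrier in electronic energy the forecaster said 5.0 kcal/mol, which is 1.0 kcal/mol too high. The step ends 1.0 kcal/mol above its start in electronic energy. The forecast of 3.0 kcal/mol for end minus start in electronic energy lay 2.0 kcal/mol too high. The companion figure is 3.3 kcal/mol as the free energy of activation at 298 K and one atmosphere (low modes treated after Grimme). Thermal terms stem from the potential without the correction. The free energy of the step at 298 K comes to 0.4 kcal/mol. One barrier of the step, forward or back, is near the error of the method. Only this one step of the cycle was computed.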